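The 3,3,3-trifluoropropyl member: `FC(F)(F)[C:2](=[O:7])[O:4][CH2:6][CH2:8]C(F)(F)F>>FC(F)(F)[C:2]([OH:7])=[O:4].FC(F)(F)[CH:8]=[CH2:6]`

The 3,3-dimethylbutyl member: `CC(C)(C)[CH2:8][CH2:6][O:4][C:2](C(F)(F)F)=[O:7]>>CC(C)(C)[CH:8]=[CH2:6].FC(F)(F)[C:2](=[O:4])[OH:7]`

The two reactions shown share their class: either one, taken from left to right as drawn, is an ester pyrolysis (syn elimination of an acid from a carboxylic or carbonic ester).

Same in both reactions: the left-hand side is one ester of trifluoroacetic acid, and the right-hand side is two separate molecules, trifluoroacetic acid and an alkene. In the ester, C2 carries a trifluoromethyl group, a double bond to O7 and a single bond to O4; O4 is bonded to the methylene carbon C6, and C6 to C8, which bears H8. On the right-hand side the H8-O7 bond is new, while the H8-C8 and C6-O4 bonds are gone. As drawn, C8-C6 rises to a double bond, O4-C2 rises to a double bond, and C2-O7 drops to a single bond. The acid is identical in both members; the alkene differs. The changed group stands at the outer end of the chain on O4. In the 3,3,3-trifluoropropyl member it is a trifluoromethyl group, in the 3,3-dimethylbutyl member a tert-butyl group. On the left-hand side it is bonded directly to C8, an atom whose bonds change. On the right-hand side it stands on the same C8, now a carbon of the alkene double bond.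

The same structures, those optimised in the gas phase, are used in both media; what is compared throughout is the electronic reaction energy at B3LYP-D3(BJ)/def2-SVP; one definition serves both members: right-hand side less left-hand side, taken between the separate, relaxed molecules of the two sides; two reaction energies within 1.0 kcal/mol of each other are too close to call; otherwise the more negative one is named as the lower.

In the gas phase, 23.5 kcal/mol is computed as the reaction energy of the 3,3,3-trifluoropropyl member, 22.2 kcal/mol as that of the 3,3-dimethylbutyl member: the 3,3-dimethylbutyl member is lower in reaction energy by 1.3 kcal/mol.

Taken in a conductor-like polarizable continuum model of acetonitrile, the reaction energy is 21.1 kcal/mol in the 3,3,3-trifluoropropyl member's case and 19.1 kcal/mol in the 3,3-dimethylbutyl member's; the difference comes to 2.0 kcal/mol, and the lower value belongs to the 3,3-dimethylbutyl member.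

The difference, the 3,3-dimethylbutyl member's reaction energy less the 3,3,3-trifluoropropyl member's, is itself a reaction energy: that of a formal exchange, the 3,3-dimethylbutyl member's reaction run forwards and the 3,3,3-trifluoropropyl member's run backwards.

On going from the gas phase to the conductor-like model of acetonitrile the reaction energy of the 3,3,3-trifluoropropyl member shifts by -2.4 kcal/mol, the one of the 3,3-dimethylbutyl member by -3.1 kcal/mol; the difference was -1.3 kcal/mol and becomes -2.0 kcal/mol: a change of 0.7 kcal/mol.

For this class the count runs over 156 pairs, which draw on 168 reactions: 0.3 kcal/mol is the median size of a difference's change, 2.9 kcal/mol that of a reaction energy's shift; in eight pairs out of ten the change is 0.6 kcal/mol or less; a lower member can be named in the gas phase in 87 pairs: in the conductor-like model of acetonitrile the same member is lower in 75, the other in none, and the call is too close in 12; that count includes this pair.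

In the case of one more pair from this class, estimate the difference in the conductor-like model of acetonitrile by the one in the gas phase; eight times out of ten the two lie within 0.6 kcal/mol; the ranking is kept in 75 of 87 ranked pairs; for a single reaction energy the median shift is 2.9 kcal/mol, two times the difference's 0.3 kcal/mol or more; the counts compare one setting with the other and give no verdict on the continuum model.

This pair: a change of 0.7 kcal/mol in the difference, outside the 0.6 kcal/mol that covers eight pairs in ten; and the 3,3-dimethylbutyl member keeps the lower reaction energy from the gas phase to the conductor-like model of acetonitrile.

How often such an estimate holds was counted on some computed cases of the class; for further cases it may hold less often.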